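Put yourself where the forecaster stood. It could see the structures, the bonds that change, the level of theory, the medium and what was being asked. It could see no number of the calculation: no energy, no length, no bond order. Here is the step as drawn: `COC[C@@H:9]1[CH:4]=[CH:1][CH2:3][S@@:7](=O)[O:2]1>>COC/[CH:9]=[CH:4]/[CH:1]=[CH2:3].O=[S:7]=[O:2]`. The step drawn here, read from left to right, is a retro-hetero-Diels-Alder loss of sulfur dioxide from a sultine to a diene.

What can you read off the drawing yourself? Start on the left. The ring has six atoms: C9, C4, C1, C3, S7 and O2. Walk around it. C9 carries the methoxymethyl group and is joined to O2. C4 and C1 share the ring's double bond. C3 is a methylene carbon joined to S7. S7 carries a second oxygen outside the ring and closes the ring through O2. Keep those labels at hand, you will need every one of them.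

Now look to the right. You find two molecules, the diene `[CH2:3]=[CH:1]/[CH:4]=[CH:9]/COC` and sulfur dioxide `O=[S:7]=[O:2]`. Which bonds must go? C3-S7 breaks and C9-O2 breaks. The ring opens at two places, and S7 leaves with O2 and its second oxygen. And the rest of the drawing? C1-C4 drops to a single bond. C3-C1 rises to a double bond, C4-C9 rises to a double bond, and O2-S7 rises to a double bond. Each of those four changes keeps its atoms joined. The methoxymethyl group still stands on C9, now at one end of the diene, and C3 is the methylene end at the other.

Notice what you cannot read off: how high the top of the climb lies, how far each bond has stretched up there, or what the saddle point looks like. What would somebody make of that with no computer at hand? The forecaster reasoned that a long, weak carbon-sulfur bond should be well stretched at the transition state. It expected the shorter, stronger carbon-oxygen bond to be only moderately stretched. The forecaster reasoned that losing sulfur dioxide would be uphill in electronic energy, and it expected a late transition state with both bonds loosened and the diene largely formed. The forecaster judged that the methoxymethyl group on C9 would be only a weak perturbation, and it expected no strong lowering of the barrier from that group. The forecaster assumed that a ring of this type should fragment readily on mild heating, and it guessed a barrier to go with that.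

Now the calculation, and the energy comes first. Unless something else is named, an energy here is an electronic energy at ωB97M-V/def2-TZVP on geometries from B3LYP-D3(BJ)/def2-SVP in the gas phase, and a barrier is counted from the reactant at its lowest located minimum. How high is the climb from the sultine? The calculation gives a barrier in electronic energy above the reactant at its lowest located minimum at ωB97M-V/def2-TZVP//B3LYP-D3(BJ)/def2-SVP in the gas phase that comes to 24.8 kcal/mol. The blind forecast of 27.0 kcal/mol for the barrier in electronic energy above the reactant at its lowest located minimum at ωB97M-V/def2-TZVP//B3LYP-D3(BJ)/def2-SVP in the gas phase was 2.2 kcal/mol too high. And the two ends of the step? The whole step comes with a 9.6 kcal/mol reaction energy in electronic energy between the separate, relaxed molecules of the two sides at ωB97M-V/def2-TZVP//B3LYP-D3(BJ)/def2-SVP in the gas phase.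

What lies between those two ends? Is there a resting point on the way? The path has a single stage. The saddle point has a single imaginary frequency of 345i cm-1. What does that motion do to the ring? Of the stretching of the two breaking bonds in the imaginary mode, C9-O2 makes up 68%. Along the path C9-O2 and C3-S7 change together.

Take the sulfur end. You begin with C3-S7 measuring 1.90 Å at the reactant end of the path and arrive at C3-S7 measuring 2.30 Å at the transition state. The forecast of 2.45 Å for C3-S7 was 0.15 Å too long, which counts as a hit. Now the oxygen end. The optimised structures have C9-O2 measuring 1.46 Å at the reactant end of the path, and then C9-O2 measuring 1.99 Å at the transition state. The forecast of 2.05 Å for C9-O2 was 0.06 Å too long, which counts as a hit. Even so, the guess that the carbon-oxygen bond would be the less stretched of the two does not hold: C9-O2 has lengthened more than C3-S7.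

Lengths are one way of reading a saddle point, and there is a second. By bond order is meant the Wiberg bond order in the IAO basis, by charge the IAO charge, at B3LYP-D3(BJ)/def2-SVP. Begin with the two bonds that break. The bond order of C3-S7 at the transition state, 0.42, and that of C9-O2, 0.37, are about the same. The carbon chain of the diene carries a bond order of 1.39 for C3-C1 at the transition state, a bond order of 1.36 for C4-C9 and a bond order of 1.46 for C1-C4. On the sulfur side there is a bond order of 1.11 for O2-S7.

What about charge? Compare each atom with itself at the two points. O2 carries -0.57 e on O2 at the reactant end of the path, then -0.69 e on O2 at the transition state. S7 carries 1.24 e on S7 at the reactant end of the path, then 1.25 e on S7 at the transition state.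

How far along the way, then, does the saddle point stand? C3-S7 has covered 51% of the way to its product bond order, and C9-O2 has covered 58% of the way to its product bond order. On average the two breaking bonds stand at 55% of their change in bond order. The blind forecast that the transition state would be late does not hold: the saddle point is central.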